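`C[C:8]#[N+:3][N-:7]c1ccc(F)cc1.FC(F)(F)[N:1]=[CH2:9]`

Five atoms make up the ring in which the bonds change: C8, N3 and N7 from the nitrile imine, N1 and C9 from the imine. The reaction as drawn is `C[C:8]#[N+:3][N-:7]c1ccc(F)cc1.FC(F)(F)[N:1]=[CH2:9]>>C[C:8]1=[N:3][N:7](c2ccc(F)cc2)[CH2:9][N:1]1C(F)(F)F`. The step drawn here, read from left to right, is a 1,3-dipolar cycloaddition of a nitrile imine to an imine.

In the nitrile imine, C8 carries a methyl group and is drawn with a triple bond to N3, which has the formal positive charge. N3 is joined to N7, which has the formal negative charge and carries the fluorophenyl ring. In the imine, N1 carries the trifluoromethyl group and is drawn with a double bond to the methylene end, C9. Read across the arrow, the drawing asks for two new bonds, C8-N1 and N7-C9. N1-C9 drops to a single bond, and C8-N3 stands as a double bond on the right-hand side, inside a ring that runs C8, N3, N7, C9, N1 and back to C8. The methyl group stays on C8, the fluorophenyl ring on N7 and the trifluoromethyl group on N1. No atom leaves, and the drawn product holds every atom of both starting molecules.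

The distances to watch are those of the two new bonds, C8-N1 and N7-C9. The level is B3LYP-D3(BJ)/def2-SVP in the gas phase, the energies are given in electronic energy and a barrier is counted from the complex of the two partners, unless something else is named. Alongside the distances, bond orders are Wiberg bond orders in the IAO basis. Where do C8 and N1, and N7 and C9, stand near the start of the stretch in which the bonds change? The point at 3% of the stretch of the path in which the bonds change has an electronic energy at B3LYP-D3(BJ)/def2-SVP in the gas phase of 1.8 kcal/mol above the complex of the two partners, with 2.82 Å for C8-N1 (bond order 0.03), 2.53 Å for N7-C9 (0.10).

The next thing to locate is the saddle point of the path. Where does the transition state lie? The transition state lies at 39% of the stretch of the path in which the bonds change.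

How far have the two forming bonds come at that saddle point, taken over both of them? The two forming bonds have made 24% of their change in bond order at the transition state, on average: by that measure (under 40% early, over 60% late) it is early; where it lies on the way, in per cent of the stretch, is another measure. The path runs in one stage.

How high does the transition state stand? The calculation gives a 4.9 kcal/mol barrier above the complex of the two partners, in electronic energy at B3LYP-D3(BJ)/def2-SVP in the gas phase, and beside it stands a 5.0 kcal/mol barrier above the complex of the two partners, in electronic energy at ωB97M-V/def2-TZVP//B3LYP-D3(BJ)/def2-SVP in the gas phase.

The bonds to look at here are C8-N1 and N7-C9. How long are they towards the far side of the stretch, and what bond orders do they carry there? The point at 97% of the stretch of the path in which the bonds change has an electronic energy at B3LYP-D3(BJ)/def2-SVP in the gas phase of 40.0 kcal/mol below the complex of the two partners, with 1.49 Å for C8-N1 (bond order 0.96), 1.50 Å for N7-C9 (0.95). The path goes on beyond the point at 97% of that stretch: the energy there is still 12.1 kcal/mol above the minimum at the product end of the path. The step comes with a -52.1 kcal/mol reaction energy between the minima at the two ends of the path, in electronic energy at B3LYP-D3(BJ)/def2-SVP in the gas phase.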